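The question is which bonds change in the step `C1C[C:9](=[O+:2][O-:6])C1.N#CCC[SH:5]>>N#CCC[S:5][C:9]1([O:2][OH:6])CCC1`, and what correction its reaction energy carries. The reacting carbon C9 of `C1C[C:9](=[O+:2][O-:6])C1` is a ring atom and bears O2 by a double bond; O2 carries a formal positive charge, and O6, the terminal oxygen bonded to it, carries a formal negative charge. In `N#CCC[SH:5]`, S5 bears H5 and a two-carbon chain that ends in a cyano group. The step drawn here, read from left to right, is an addition of the S-H bond of a single thiol molecule across a carbonyl oxide, computed in the gas phase. The ring of the carbonyl oxide has four carbon atoms. The product `N#CCC[S:5][C:9]1([O:2][OH:6])CCC1` is a single molecule with no formal charges. Two bonds are new in it: C9-S5 joins the sulfur of the thiol to the ring carbon, and O6-H5 places the hydrogen of the thiol on the terminal oxygen. One bond is gone, S5-H5. C9-O2 drops to a single bond. C9 has three bonded neighbours on the left of the drawing and four on the right, and S5 is bonded to two carbon atoms on the right. O2, O6 and H5 make up a hydroperoxy group on C9, and this group shares that ring carbon with S5. Each reaction energy is the difference between the separate, relaxed molecules of the two sides: what the product side has, less what the reactant side has; the class is one in which two molecules become one; everything here is at B3LYP-D3(BJ)/def2-SVP in the gas phase, the geometries and harmonic frequencies too; for the free energies every species is an ideal gas at 1 atm and 298.15 K; the entropy term is minus the temperature times the change of entropy, product side less reactant side, a plus sign for entropy lost. This step has an electronic reaction energy of -50.8 kcal/mol; in free energy it stands at -32.4 kcal/mol: a correction of +18.4 kcal/mol. +14.4 kcal/mol is the entropy term by itself: two freely moving molecules have become one, which trades translation and rotation for vibration; zero-point energy and thermal enthalpy account for the other +4.0 kcal/mol of the correction. Across all classes, over 30,148 computed steps in which two molecules become one (none larger than 28 non-hydrogen atoms), the median correction is +18.1 kcal/mol, four in five from +16.0 kcal/mol to +19.8 kcal/mol; so the rule by the count of molecules reads, for a step of no known class: its electronic reaction energy plus 18.1 kcal/mol, with 2.1 kcal/mol as the margin. That count is mostly of cycloadditions, though, and a whole class of any kind can lie outside its margin, often at about 15 kcal/mol. Taken by itself, this class has 92 counted steps with a median correction of +17.8 kcal/mol, and +17.0 kcal/mol to +19.1 kcal/mol holds four in five; this step lies inside that range. To estimate the reaction energy in free energy of a further step of this class, add 17.8 kcal/mol to its electronic reaction energy and allow a margin of 1.3 kcal/mol, and at least four in five of the counted corrections lie that near the median; what the margin covers is the correction's spread, not the error of a reaction energy. Worked on this step, the rule by the count of molecules gives -32.7 kcal/mol; the calculation has -32.4 kcal/mol; the two lie 0.3 kcal/mol apart, inside the count's margin of 2.1 kcal/mol. By the class's rule the estimate is -50.8 kcal/mol plus 17.8 kcal/mol, or -33.0 kcal/mol: a gap of 0.6 kcal/mol to the computed -32.4 kcal/mol, inside that rule's margin of 1.3 kcal/mol; here the rule by the count of molecules comes nearer.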